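Let us put the drawing on the board, colleagues, and read it slowly: `C[C:6](C#N)=[CH2:3].FC(F)(F)[C:1](=[O:9])[O:2][OH:5]>>C[C@@:6]1(C#N)[CH2:3][O:5]1.FC(F)(F)[C:1]([OH:9])=[O:2]`.

The forecaster thought at once of a single sweeping motion. O5 would swing over the carbon-carbon double bond and bond to both C3 and C6 while O5-O2 would stretch and break. H5 would slide from O5 onto O9 in that same motion.

The step drawn here, read from left to right, is an epoxidation of an alkene by a peracid (the Prilezhaev reaction). Partner A is `[CH2:3]=[C:6](C)C#N`, which bears C3 and C6, and partner B is `[O:9]=[C:1]([O:2][OH:5])C(F)(F)F`, which bears C1, O2, O5, O9 and H5.

We can read the groups straight off the drawing. On partner A, C6 carries the methyl group and the cyano group, and C3 is a methylene end. On partner B, C1 carries the trifluoromethyl group, O9 is its carbonyl oxygen, and O2 links C1 to O5, which bears H5. Reading across the arrow, C3-O5 forms, C6-O5 forms, H5-O9 forms, O5-H5 breaks and O5-O2 breaks. C3-C6 drops to a single bond, C1-O9 drops to a single bond, and O2-C1 gains double-bond character.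

For the barrier, the forecaster reasoned that the double bond would act as a nucleophile toward the oxygen-oxygen bond. It thought the cyano group on C6 would withdraw electron density and make the alkene a poor nucleophile. The methyl group should give back too little to offset that, and the barrier should go up. The trifluoromethyl group on C1 should make the peracid strongly electrophilic, and it should also make the departing carboxylate a very good leaving group. That should pull the barrier back down. The forecaster judged that these two effects would balance at one figure.

For the transition state, the forecaster expected O5-O2 to be stretched well beyond its resting length. It expected H5 to stay bonded to O5 in a slightly elongated bond, with the proton transfer lagging behind the heavy atoms. It concluded that the transition state would be central, since the oxygen-oxygen cleavage should be advanced while the new carbon-oxygen bonds would still be long and the proton would not yet have moved.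

Now we go to the calculation, one item at a time. The saddle point it locates has a single imaginary frequency of 443i cm-1, and the path has a single stage.

We begin with the peroxide link, which starts from an O5-O2 distance of 1.43 Å at the reactant end of the path and reaches an O5-O2 distance of 1.82 Å at the transition state. The forecast of 1.88 Å for O5-O2 came out 0.06 Å too long, which counts as a hit.

Next comes the bond that holds the proton, running from an O5-H5 distance of 0.99 Å at the reactant end of the path to an O5-H5 distance of 1.01 Å at the transition state. The forecast of 1.02 Å for O5-H5 came out 0.01 Å too long, which counts as a hit.

Turning to the oxygen's approach to the two alkene carbons, C3-O5 at the transition state, 1.93 Å, is shorter than C6-O5, 2.25 Å. For the proton's new partner the pair of values is an H5-O9 distance of 1.71 Å at the transition state and an H5-O9 distance of 0.99 Å at the product end of the path.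

How far has each bond come? For that question, by bond order is meant the Wiberg bond order in the IAO basis, by charge the IAO charge, at B3LYP-D3(BJ)/def2-SVP. The bond order of C3-O5 at the transition state, 0.39, is larger than that of C6-O5, 0.21. O5-O2 stands at 47% of its change in bond order at the transition state, and C3-O5 stands at 42% of its change in bond order. C6-O5 stands at 23% of its change in bond order, H5-O9 stands at 9% of its change in bond order, and O5-H5 stands at 8% of its change in bond order. The several forming and breaking bonds have made 26% of their change in bond order on average. The blind forecast that the transition state would be central does not hold: the transition state is early.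

What about the sequence along the path? Along the path C3-O5 changes before O5-H5. At the proton, along the path O5-H5 and H5-O9 change together. In the motion at the saddle point, of the stretching of the several forming and breaking bonds in the imaginary mode, C3-O5 makes up 45%, and of the stretching of the several forming and breaking bonds in the imaginary mode, O5-O2 makes up 32%.

Let us look at the orbitals and the flow of charge between the two molecules. On the orbital side, the gap from the HOMO of partner B to the LUMO of partner A at B3LYP-D3(BJ)/def2-SVP, 7.2 eV, is larger than the gap from the HOMO of partner A to the LUMO of partner B at B3LYP-D3(BJ)/def2-SVP, 6.1 eV. Between the partners, partner A has given up 0.30 e of charge at the transition state, and partner B has taken up 0.30 e of charge at the transition state.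

We come now to energies, and unless something else is named, an energy here is an electronic energy at ωB97M-V/def2-TZVP on geometries from B3LYP-D3(BJ)/def2-SVP in the gas phase, and a barrier is counted from the separated molecules. Bending the two molecules into their saddle-point shapes has its price: the electronic distortion energy of partner A at B3LYP-D3(BJ)/def2-SVP in the gas phase, 2.1 kcal/mol, is smaller than that of partner B, 24.8 kcal/mol. On the other side of the ledger stands an electronic interaction energy of -15.4 kcal/mol between the two distorted partners at the transition state at B3LYP-D3(BJ)/def2-SVP in the gas phase. Across the whole step the calculation has a -49.6 kcal/mol reaction energy in electronic energy between the separate, relaxed molecules of the two sides at ωB97M-V/def2-TZVP//B3LYP-D3(BJ)/def2-SVP in the gas phase.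

That leaves the height of the climb. On the geometries optimised at B3LYP-D3(BJ)/def2-SVP, the saddle point's and those of the minima on both sides, the barrier in electronic energy above the separated molecules in the gas phase comes to 11.4 kcal/mol at B3LYP-D3(BJ)/def2-SVP, 12.7 kcal/mol at B3LYP-D3(BJ)/def2-TZVP, 16.2 kcal/mol at PBE0-D3(BJ)/def2-TZVP, 21.9 kcal/mol at ωB97X-D/def2-SVP and 23.7 kcal/mol at ωB97M-V/def2-TZVP. The blind forecast of 17.0 kcal/mol for the barrier in electronic energy above the separated molecules at ωB97M-V/def2-TZVP//B3LYP-D3(BJ)/def2-SVP in the gas phase came out 6.7 kcal/mol too low.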